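Notes to self on one step: `COC(=O)[C@@H]1[C@@H](Cl)[C@H:7]2[C:6](=O)[O:4][C@@H:8]1[CH:9]=[CH:2]2>>O=[C:6]=[O:4].COC(=O)[C@@H]1[C@@H](Cl)[CH:7]=[CH:2][CH:9]=[CH:8]1`.

The forecaster's first thought on these structures was that the lactone bridge would leave in a single event, with the remaining six-membered ring ending up as a diene.

As drawn, from left to right, this step is a retro-Diels-Alder loss of carbon dioxide from the bicyclic adduct of a 2-pyrone and an alkene.

Reading the drawing: two bonds break, C7-C6 and C8-O4. The bridge of C6 and O4 spans C7 and C8. The six-membered ring runs through C7, C2, C9, C8 and two saturated carbons, with the chlorine on the neighbour of C7 and the ester group on the neighbour of C8. C7-C2 rises to a double bond, C9-C8 rises to a double bond, C2-C9 drops to a single bond, and O4-C6 rises to a double bond.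

The forecaster reasoned that the new diene would give the products only a weak pull, and it expected the opening of the bicyclic framework to ease the climb somewhat. The ester and the chlorine were expected to touch the barrier only weakly. From these thoughts the forecaster inferred a number for the barrier.

The forecaster reasoned that C8-O4 would be the more polar and weaker bond. That bond should be somewhat more stretched relative to its own equilibrium length, though only by a small margin in a single event. In absolute distance C7-C6 should still be the longer of the two, since it should start longer and both should sit near the midpoint of their cleavage. The forecaster guessed a distance for each bond on those lines. The forecaster concluded that the transition state would be central, with both bonds stretched and the reorganization of the pi system partly advanced.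

Now the calculation, energies with one convention: here the level is PBE0-D3(BJ)/def2-TZVP//B3LYP-D3(BJ)/def2-SVP in the gas phase, energies are told in electronic energy and a barrier is measured from the reactant at its lowest located minimum, save where something else is named. Across the whole step the calculation has a -2.2 kcal/mol reaction energy in electronic energy between the separate, relaxed molecules of the two sides at PBE0-D3(BJ)/def2-TZVP//B3LYP-D3(BJ)/def2-SVP in the gas phase. The climb comes out as a barrier of 35.9 kcal/mol in electronic energy above the reactant at its lowest located minimum at PBE0-D3(BJ)/def2-TZVP//B3LYP-D3(BJ)/def2-SVP in the gas phase. The blind forecast of 30.0 kcal/mol for the barrier in electronic energy above the reactant at its lowest located minimum at PBE0-D3(BJ)/def2-TZVP//B3LYP-D3(BJ)/def2-SVP in the gas phase lies 5.9 kcal/mol under the calculated value.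

Next, geometry. Take the carbon-carbon bond: the optimised structures give C7-C6 measuring 1.53 Å at the reactant end of the path and C7-C6 measuring 1.79 Å at the transition state. The forecast of 2.20 Å for C7-C6 is 0.41 Å longer than the calculated value. The carbon-oxygen bond has C8-O4 measuring 1.44 Å at the reactant end of the path and C8-O4 measuring 2.15 Å at the transition state. The forecast of 2.05 Å for C8-O4 is 0.10 Å shorter than the calculated value and counts as a hit. The guess that C7-C6 would be the longer of the two at the transition state does not hold: C8-O4 is the longer.

For the electronic side, a word on terms: by bond order is meant the Wiberg bond order in the IAO basis, by charge the IAO charge, at B3LYP-D3(BJ)/def2-SVP. Starting with the two bonds that break, the bond order of C8-O4 at the transition state, 0.29, is smaller than that of C7-C6, 0.58. The ring bonds stand at a bond order of 1.25 for C7-C2 at the transition state, a bond order of 1.42 for C9-C8 and a bond order of 1.46 for C2-C9. In the departing fragment the computed structure has a bond order of 1.50 for O4-C6.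

Last question: how far along is this point? C7-C6 has made 38% of its change in bond order, and C8-O4 has made 68% of its change in bond order. The path runs in one stage, and along the path C7-C6 lags behind C8-O4. The two breaking bonds have made 53% of their change in bond order on average at the transition state. The blind forecast that the transition state would be central holds: this is a central transition state.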